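`CCC(=O)/[CH:5]=[S+:1]/[O-:8].C[C:6]#[C:2]Br`

One change only, and it sits on C5: a propanoyl group in one member, an isopropyl group in the other. Everything else in the two reactions is the same. The propanoyl member starts from `CCC(=O)/C=[S+]/[O-]`, the isopropyl member from `CC(C)/C=[S+]/[O-]`, and both take on the same alkyne, `CC#CBr`. Drawn out for the propanoyl member, the reaction is `CCC(=O)/[CH:5]=[S+:1]/[O-:8].C[C:6]#[C:2]Br>>CCC(=O)[C@@H:5]1[S:1][O:8][C:6](C)=[C:2]1Br`.

Reading that off: two bonds form, C5-C2 and O8-C6. S1 stays between C5 and O8, and the product has a five-membered ring of C5, S1, O8, C6 and C2. C5-S1 drops to a single bond, and the triple bond C2-C6 ends up as the double bond of the ring. Bromine stays on C2, the methyl group on C6.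

The varied group stands directly on C5, an atom that gains a bond. In the propanoyl member a carbonyl carbon is attached to C5; in the isopropyl member it is a carbon carrying two methyl groups.

What is open? How high is the barrier with each group? At the transition state, how far has C5-C2, the bond at the changed carbon, come in each member, and how far O8-C6, at the other end of the ring? How does charge sit on C5 and on O8? And where does each reaction end?

Barrier to begin with. For the energies: unless something else is named, an energy here is an electronic energy at ωB97M-V/def2-TZVP on geometries from B3LYP-D3(BJ)/def2-SVP in the gas phase and a barrier is counted from the separated molecules. In the calculation, the barrier in electronic energy above the separated molecules at ωB97M-V/def2-TZVP//B3LYP-D3(BJ)/def2-SVP in the gas phase of the propanoyl member lies 1.1 kcal/mol above that of the isopropyl member. On the one side stands a barrier for the propanoyl member of 21.1 kcal/mol in electronic energy above the separated molecules at ωB97M-V/def2-TZVP//B3LYP-D3(BJ)/def2-SVP in the gas phase. On the other stands a barrier for the isopropyl member of 20.1 kcal/mol in electronic energy above the separated molecules at ωB97M-V/def2-TZVP//B3LYP-D3(BJ)/def2-SVP in the gas phase.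

Now the two transition states, one at a time. The bond orders are of Wiberg's kind, in the IAO basis and the charges are IAO charges, at B3LYP-D3(BJ)/def2-SVP. Start at C5-C2, then go on to O8-C6 and the carbon it closes on, C6: the two members are about the same in the share of its change in bond order that C5-C2 has made, the share of its change in bond order that O8-C6 has made and the charge on C6, all at the transition state. As for the place on the path, the transition state is early in both members.

Then the charges on the atoms of the ring. On C5, the carbon that holds the group, the charge on C5 at the transition state of the propanoyl member, -0.33 e, is more negative than that at the transition state of the isopropyl member, -0.26 e. Across the ring at O8, the charge on O8 at the transition state of the isopropyl member, -0.72 e, is more negative than that at the transition state of the propanoyl member, -0.69 e.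

Where does the step end? Computed for the two products, the reaction energy in electronic energy between the separate, relaxed molecules of the two sides at ωB97M-V/def2-TZVP//B3LYP-D3(BJ)/def2-SVP in the gas phase for the isopropyl member, -59.8 kcal/mol, and that for the propanoyl member, -59.4 kcal/mol, are about the same.

Last, to set beside the first pair of barriers, the barrier in electronic energy above the separated molecules at B3LYP-D3(BJ)/def2-SVP in the gas phase for the propanoyl member, 11.2 kcal/mol, is higher than that for the isopropyl member, 9.5 kcal/mol.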